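Let us look at what stands on the board: `F[C@@H:6]1[CH:1]=[CH:7][S:4]1>>F/[CH:6]=[CH:1]/[CH:7]=[S:4]`. The reactant is a four-membered ring of one sulfur and three carbons. Fluorine sits on C6, and C6 is bonded to S4 and to C1. Next to it, C1 and C7 share the ring's double bond, and C7 is bonded to S4. On the right the ring is gone: fluorine is still on C6, and S4 is doubly bonded to C7 at the end of an open chain. S4-C6 breaks. C1-C6 rises to a double bond, S4-C7 rises to a double bond, and C7-C1 drops to a single bond. The step drawn here, read from left to right, is a four-electron ring opening of a 2H-thiete.

How high is the saddle point on the way there, and how many numbers can we call its barrier? We need a convention before any number. Unless the sentence names something else, read every energy as electronic energy at ωB97M-V/def2-TZVP on geometries from B3LYP-D3(BJ)/def2-SVP in the gas phase and every barrier as measured from the reactant at its lowest located minimum. Our first number for the step is a 20.7 kcal/mol barrier above the reactant at its lowest located minimum, in electronic energy at ωB97M-V/def2-TZVP//B3LYP-D3(BJ)/def2-SVP in the gas phase.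

Now we walk through the kinds of energy. Zero-point energy is the vibrational energy that a molecule keeps even in its lowest vibrational state. With that term, the calculation has a 19.9 kcal/mol barrier above the reactant at its lowest located minimum, in electronic energy with zero-point energy at ωB97M-V/def2-TZVP//B3LYP-D3(BJ)/def2-SVP in the gas phase. Going from electronic energy to electronic energy with zero-point energy at B3LYP-D3(BJ)/def2-SVP in the gas phase moves the barrier, counted from the reactant at its lowest located minimum, by 0.8 kcal/mol: the two values count as about the same. Next comes a 19.7 kcal/mol barrier above the reactant at its lowest located minimum, in enthalpy at ωB97M-V/def2-TZVP//B3LYP-D3(BJ)/def2-SVP in the gas phase. Going from electronic energy to enthalpy at B3LYP-D3(BJ)/def2-SVP in the gas phase moves the barrier, counted from the reactant at its lowest located minimum, by 1.0 kcal/mol: the two values count as about the same. Free energy is the next stop, and there we have a 19.9 kcal/mol barrier above the reactant at its lowest located minimum, in free energy (harmonic, 1 atm) at ωB97M-V/def2-TZVP//B3LYP-D3(BJ)/def2-SVP in the gas phase. The low modes get their own treatment in a 19.9 kcal/mol barrier above the reactant at its lowest located minimum, in free energy (low modes after Grimme, 1 atm) at ωB97M-V/def2-TZVP//B3LYP-D3(BJ)/def2-SVP in the gas phase. For the standard state, we turn to a 19.9 kcal/mol barrier above the reactant at its lowest located minimum, in free energy (harmonic, 1 M) at ωB97M-V/def2-TZVP//B3LYP-D3(BJ)/def2-SVP in the gas phase. The last kind on our road is a 19.9 kcal/mol barrier above the reactant at its lowest located minimum, in free energy (low modes after Grimme, 1 M) at ωB97M-V/def2-TZVP//B3LYP-D3(BJ)/def2-SVP in the gas phase. Going from electronic energy to free energy (low modes after Grimme, 1 M) at B3LYP-D3(BJ)/def2-SVP in the gas phase moves the barrier, counted from the reactant at its lowest located minimum, by 0.8 kcal/mol: the two values count as about the same.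

From where do we count? The path has a zero of its own, and from it the climb comes to a 20.7 kcal/mol barrier above the minimum at the reactant end of the path, in electronic energy at ωB97M-V/def2-TZVP//B3LYP-D3(BJ)/def2-SVP in the gas phase.

Where does the step lead? It ends with a reaction energy that comes to -4.4 kcal/mol between the minima at the two ends of the path, in electronic energy at ωB97M-V/def2-TZVP//B3LYP-D3(BJ)/def2-SVP in the gas phase. The calculation also has a reaction energy that comes to -11.9 kcal/mol between the minima at the two ends of the path, in electronic energy at B3LYP-D3(BJ)/def2-SVP in the gas phase.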